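How high is the barrier to turning about the amide bond in this molecule? We put it on the board: `C1(=O)c2c(cccc2)C(=O)N1Cc1cc(c[cH:4][c:6]1[NH:5][C:3]([c:2]1cccnc1)=[O:7])Cl` The moving part is C3-N5, joining the carbonyl carbon to the amide nitrogen. What happens here is a turn around the bond from carbon to nitrogen in an N-aryl amide. N5 carries H5 and, through C6, a benzene ring with a chlorine opposite N5 and a methylene arm beside it; the arm ends at the phthalimide nitrogen, while C3 carries O7 and, through C2, the pyridine ring. In the starting form C6 stands on the side of O7, and in the final form H5 does. A neural network potential named OrbMol v2 produced coordinates and energies.

The forecaster took the starting form for the usual secondary amide, with the rings held far apart, an ortho proton of the aryl ring resting near O7, and H5 perhaps reaching a phthalimide carbonyl oxygen. Swapping the positions, the forecaster reasoned, pushed the aryl and pyridine rings onto the same side, where they had to twist and partly stack, at a cost in steric strain and in the lost contact at O7. Dispersion between the rings and an attraction to the electron-poor pyridine won some of that back, and the aryl ring was already twisted by its ortho substituent, so the end state was judged only modestly uphill. For the saddle the forecaster pictured the overlap between the nitrogen lone pair and the carbonyl broken, with the aryl group competing for that pair and the pyridine making the carbonyl more demanding, effects that partly offset each other. An anilide nitrogen suggested a barrier below that of an alkyl amide, though the twisted ring offered less competition. At the saddle C3-N5 was pictured losing its partial double-bond character and reaching a near single-bond value with a pyramidal nitrogen.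

Now we turn to the calculation. Gas-phase electronic energy is meant, counted from the starting form, except where stated. We find a saddle point 13.1 kcal/mol above the start in electronic energy. The path started from one starting conformer. We also write down 12.7 kcal/mol as the free energy of activation at 298 K (Grimme's treatment of low modes), and the board carries 11.3 kcal/mol in electronic energy for the reverse step. For the barrier in electronic energy the forecast came to 16.5 kcal/mol, 3.4 kcal/mol too high. The step ends 1.8 kcal/mol above its start in electronic energy. The free energy of the step at 298 K comes to 1.7 kcal/mol. On end minus start in electronic energy the forecaster said 3.5 kcal/mol, which is 1.7 kcal/mol too high. The potential was fitted to ωB97M-V with def2-TZVPD. We now move the marker from energies to geometry. C3-N5 moves from 1.37 Å in the starting form to 1.44 Å at the top of the barrier and to 1.37 Å in the final form. The forecast of 1.44 Å for the axis at the transition state met the computed value. At the top of the barrier C3-O7 stands at 1.20 Å; it is 1.22 Å in the starting form and 1.22 Å in the final form. C3-C2 comes to 1.49 Å at the top of the barrier, against 1.50 Å in the starting form and 1.50 Å in the final form. The total of the bond angles around N5 reads about 340° at the top of the barrier, against 359° in the starting form and 358° in the final form. At the top of the barrier the torsion O7-C3-N5-H5 comes to 69°; it is about 165° in the starting form and about 5° in the final form. The torsion O7-C3-N5-C6 is about 0° in the starting form, -64° at the top of the barrier and about -160° in the final form. At the top of the barrier C6 and H5 straddle the carbonyl plane and lean toward O7. N5-C6 turns as well on the way. The departure from flat about N5-C6 reads about 25° at the top of the barrier, against about 15° in the starting form and about 40° in the final form. C3-C2 turns as well on the way. Just one of the two paths over the top was computed.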